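When `COC(=O)[C:9]#[N+:8][S-:1].C[N:7]=[CH2:4]>>COC(=O)[C:9]1=[N:8][S:1][CH2:4][N:7]1C` runs, how much of the new ring actually stands at the transition state?

Good question, and it is best taken slowly, starting from the drawing. As drawn, from left to right, this step is a 1,3-dipolar cycloaddition of a nitrile sulfide to an imine.

Partner A is `COC(=O)[C:9]#[N+:8][S-:1]`, which bears S1, N8 and C9, and partner B is `[CH2:4]=[N:7]C`, which bears C4 and N7. In partner A, S1 carries the formal negative charge and N8 the formal positive one, and the methyl ester group sits on C9. In partner B, a methyl group sits on N7, and C4 is a methylene end. The bonds that form are C9-N7 and S1-C4. C9-N8 is drawn triple in partner A and double in the product, and N7-C4 drops to a single bond. Now read the ring round in the product: C9 is joined to N8, N8 to S1, S1 to C4, C4 to N7, and N7 back to C9. The product carries a five-membered ring.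

Three things lie open. Which partner gives electrons as the two meet? How far apart are the atoms of the new bonds at the saddle point? And how high is the climb to reach it?

Take the orbitals, which speak to the direction of electron flow. The gap from the HOMO of partner A to the LUMO of partner B at B3LYP-D3(BJ)/def2-SVP, 6.2 eV, is larger than the gap from the HOMO of partner B to the LUMO of partner A at B3LYP-D3(BJ)/def2-SVP, 4.5 eV. To follow the electrons themselves, we need a count of charge. Charges are IAO charges and bond orders are Wiberg bond orders in the IAO basis, at B3LYP-D3(BJ)/def2-SVP. Counting over each whole molecule, partner B has given up 0.12 e of charge at the transition state. On the nitrogen of that partner, the calculation places N7 with a charge of -0.25 e at the reactant end of the path and N7 with a charge of -0.19 e at the transition state.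

Now the new bonds themselves. The optimised saddle point has 2.09 Å for C9-N7 and 3.05 Å for S1-C4. For comparison, the closed ring has C9-N7 at 1.39 Å at the product end of the path and S1-C4 at 1.85 Å. How much bonding exists across those two gaps? The bond order of C9-N7 at the transition state, 0.28, is larger than that of S1-C4, 0.12. Measured along the whole path, C9-N7 stands at 24% of its change in bond order at the transition state, and S1-C4 stands at 12% of its change in bond order. The two forming bonds have made 18% of their change in bond order on average. The two multiple bonds of the drawing show a bond order of 2.15 for C9-N8 and a bond order of 1.84 for N7-C4. Placing this point on the path between the two ends, the saddle point is early.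

That leaves the energy. The level is ωB97M-V/def2-TZVP//B3LYP-D3(BJ)/def2-SVP in the gas phase, the energies are given in electronic energy and a barrier is counted from the complex of the two partners, unless something else is named. The calculation gives a 9.4 kcal/mol barrier above the complex of the two partners, in electronic energy at ωB97M-V/def2-TZVP//B3LYP-D3(BJ)/def2-SVP in the gas phase. How does that height vary from one functional to the next? One set of structures, the saddle point and the minima on both sides as optimised at B3LYP-D3(BJ)/def2-SVP, gives a barrier in electronic energy above the complex of the two partners in the gas phase of 7.3 kcal/mol at B3LYP-D3(BJ)/def2-SVP, 8.8 kcal/mol at M06-2X/6-31G(d), 6.6 kcal/mol at PBE0-D3(BJ)/def2-TZVP, 9.5 kcal/mol at ωB97X-D/def2-SVP and 9.4 kcal/mol at ωB97M-V/def2-TZVP.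

Where does the step end, once the ring has closed? The path finishes with a reaction energy that comes to -43.6 kcal/mol between the minima at the two ends of the path, in electronic energy at ωB97M-V/def2-TZVP//B3LYP-D3(BJ)/def2-SVP in the gas phase.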